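Bonds to make and break in `FC(F)[C:5]#[N+:1][S-:3].CC/[CH:6]=[CH:9]/C=O>>CC[C@@H:6]1[S:3][N:1]=[C:5](C(F)F)[C@H:9]1C=O`: C5-C9 and S3-C6 form, C5-N1 goes from triple to double, C9-C6 drops to a single bond, and nothing breaks outright.

Partners first. One is a nitrile sulfide: C5 carries the difluoromethyl group and is triply bonded to N1, and N1 carries S3, with a formal plus on N1 and a formal minus on S3. Its two ends are C5 and S3, with N1 in the middle. The other partner is an unsaturated aldehyde: C6 carries an ethyl group, C9 carries the formyl group, and the two carbons are joined by a trans double bond. The ethyl and formyl groups keep their own connections throughout.

Now pair the ends. The drawn product joins C5 to C9, the carbon with the formyl group, and S3 to C6, the carbon with the ethyl group. Count around: S3, N1, C5, C9, C6, back to S3, so a five-membered ring closes, with three atoms from the nitrile sulfide and two from the alkene.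

Neighbours, atom by atom. In the reactant C5 has two neighbours, the difluoromethyl carbon and N1; in the product it has three, with C9 added. C9 and C6 each gain one new ring neighbour, and both are drawn as stereocentres, each with one hydrogen. The nitrogen-sulfur bond is drawn single on both sides. The formal charges on N1 and S3 are gone as drawn, so the product is a neutral ring with the formyl group outside it. The whole change is one step, through a transition state in which the formyl group is s-trans to the reacting C9-C6 double bond.

Each number in a solvent rests on single points at the gas-phase geometries, in electronic energy at B3LYP-D3(BJ)/def2-SVP, and is set against the gas phase; the barrier is counted from the complex of the two partners; up to 0.5 kcal/mol counts as about the same. The calculation gives this step a barrier of 10.4 kcal/mol in the gas phase. With the conductor-like model, acetonitrile lowers the barrier by 0.4 kcal/mol; toluene lowers it by 0.2 kcal/mol: both count as about the same as in the gas phase. With SMD, acetonitrile raises the barrier by 0.1 kcal/mol; toluene raises it by 0.7 kcal/mol: the first counts as about the same as in the gas phase. For toluene SMD leaves the barrier 0.9 kcal/mol above the conductor-like model's, the larger of the two gaps between the models. Charges are IAO charges. The labelled atoms as drawn are C5, N1 and S3 of the nitrile sulfide and C6 and C9 of the aldehyde, and the bonds changing at them are C5-C9 and S3-C6, which form, C5-N1, which goes from triple to double, and C9-C6, which drops to a single bond. The labelled atoms bear 0.13 e more charge, whatever its sign, at the transition state than at the reactant end of the path. Of every 100 steps computed alike whose labelled atoms bear over 0.10 e more charge, signs aside, at the transition state, acetonitrile in the conductor-like model lowers the barrier in 64, leaves it about the same in 20 and raises it in 16: this step is one of the 20 with about the same barrier; in SMD acetonitrile leaves this step's barrier about the same.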